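The question is how high the barrier of this step stands, and on what that number depends. In the drawn reaction `CC(C)=[C:6]=[O:8].O=[C:7]=[CH:5]c1cccs1>>CC(C)=[C:6]1[O:8][C:7](=O)[C@@H:5]1c1cccs1`, C6 is the central carbon of one molecule: it carries O8 and, by a double bond, a carbon with two methyl groups. C7 is the central carbon of the other molecule: it carries a terminal oxygen and C5, and C5 carries one hydrogen and a thiophene ring. The step drawn here, read from left to right, is a [2+2] cycloaddition of two ketenes to a 4-alkylidene beta-lactone (the diketene type). The bonds C5-C6 and C7-O8 form. C5-C7 drops to a single bond, and C6-O8 drops to a single bond. The product holds a ring of four atoms, with one oxygen among them. The two methyl groups stay on a carbon outside that ring, and the thiophene ring stays on a ring carbon.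

What energy lies between the starting molecules and the saddle point? From which zero is it counted? What does it become at other levels of theory? For the count, energies are given in electronic energy at ωB97M-V/def2-TZVP//B3LYP-D3(BJ)/def2-SVP in the gas phase, unless something else is named, and a barrier is counted from the separated molecules. In the calculation the step meets a barrier of 22.5 kcal/mol at ωB97M-V/def2-TZVP//B3LYP-D3(BJ)/def2-SVP in the gas phase, in electronic energy, above the separated molecules.

Now the starting point of that count. The two molecules also form a complex, a minimum at the reactant end of the path, and this gives a second zero. From there the calculation finds a barrier of 28.3 kcal/mol at ωB97M-V/def2-TZVP//B3LYP-D3(BJ)/def2-SVP in the gas phase, in electronic energy, above the complex of the two partners. The distance between the two zeros can also be read at the level of the geometry. Counted from the complex of the two partners the barrier in electronic energy at B3LYP-D3(BJ)/def2-SVP in the gas phase is 7.8 kcal/mol higher than counted from the separated molecules. One caution: in a basis of this size each partner borrows the other's basis functions once the two are close, which lowers the complex and the transition state by a few kcal/mol against the separated molecules (basis-set superposition).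

The next question concerns the method, with the structures left as they are. Side by side, with the saddle point and the minima on both sides kept as optimised at B3LYP-D3(BJ)/def2-SVP, the barrier in electronic energy above the separated molecules in the gas phase comes to 20.4 kcal/mol at B3LYP-D3(BJ)/def2-SVP, 22.5 kcal/mol at B3LYP-D3(BJ)/def2-TZVP, 21.5 kcal/mol at M06-2X/6-31G(d), 18.3 kcal/mol at PBE0-D3(BJ)/def2-SVP and 22.5 kcal/mol at ωB97M-V/def2-TZVP. Each of these entries can also be put as a shift. For the larger basis, with B3LYP-D3(BJ)/def2-SVP as the reference, B3LYP-D3(BJ)/def2-TZVP//B3LYP-D3(BJ)/def2-SVP gives a barrier, counted from the separated molecules, that is 2.1 kcal/mol higher, in electronic energy in the gas phase. For the next method, with B3LYP-D3(BJ)/def2-SVP as the reference, M06-2X/6-31G(d)//B3LYP-D3(BJ)/def2-SVP gives a barrier, counted from the separated molecules, that is 1.1 kcal/mol higher, in electronic energy in the gas phase. In the same way, with B3LYP-D3(BJ)/def2-SVP as the reference, PBE0-D3(BJ)/def2-SVP//B3LYP-D3(BJ)/def2-SVP gives a barrier, counted from the separated molecules, that is 2.1 kcal/mol lower, in electronic energy in the gas phase.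

Where does the step lead? The computed path shows a -24.1 kcal/mol reaction energy at B3LYP-D3(BJ)/def2-SVP in the gas phase, in electronic energy, between the minima at the two ends of the path. The step ends with a -27.6 kcal/mol reaction energy at ωB97M-V/def2-TZVP//B3LYP-D3(BJ)/def2-SVP in the gas phase, in electronic energy, between the minima at the two ends of the path.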